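`CC(C)[C:6](C)=[C:3]=O.C1CC1[CH:2]=[O:8]`

A methyl group and an isopropyl group are attached to C6 of the ketene `CC(C)[C:6](C)=[C:3]=O`, and a cyclopropyl group and one hydrogen to C2 of the aldehyde `C1CC1[CH:2]=[O:8]`; the product drawn from these two molecules is `CC(C)[C@@:6]1(C)[C:3](=O)[O:8][C@@H:2]1C1CC1`. The step drawn here, read from left to right, is a [2+2] cycloaddition of a ketene with a carbonyl compound to a beta-lactone. In the ketene, C6 and C3 share a double bond, and C3 holds another double bond to an oxygen atom that bears no label. In the aldehyde, C2 is double-bonded to O8. Two bonds form: C6-C2 joins the substituted ketene carbon to the former aldehyde carbon, and C3-O8 joins the central ketene carbon to the former aldehyde oxygen. C6-C3 drops to a single bond, and C2-O8 drops to a single bond. The product is one molecule with a four-membered ring whose members run C6, C3, O8, C2. C3 is now the carbonyl carbon of a cyclic ester. C6 and C2 are each drawn as stereocentres with a defined configuration, and neither reactant has a stereocentre. Only the level of the energy changes: the geometries are those of B3LYP-D3(BJ)/def2-SVP; electronic energies in the gas phase are used throughout; by reaction energy is meant the difference between the separate, relaxed molecules of the two sides. At B3LYP-D3(BJ)/def2-SVP this step's reaction energy is -32.3 kcal/mol; at B3LYP-D3(BJ)/def2-TZVP it is -25.3 kcal/mol, a shift of +7.0 kcal/mol. Over 383 counted steps of this class, the shift has its median at +6.3 kcal/mol; +5.4 kcal/mol to +7.4 kcal/mol holds eight of ten; among those counted, this step lies inside that span. On a further step of the class, the reaction energy at B3LYP-D3(BJ)/def2-TZVP is estimated as the one at B3LYP-D3(BJ)/def2-SVP plus 6.3 kcal/mol, give or take 1.1 kcal/mol (how far the span above reaches from its median); it is the shift's spread that the margin measures: how near either level comes to the true value is another matter. This step by the rule: -32.3 kcal/mol plus 6.3 kcal/mol comes to -26.0 kcal/mol; at B3LYP-D3(BJ)/def2-TZVP the calculation gives -25.3 kcal/mol; the difference, 0.7 kcal/mol, is inside the margin. This step's reaction energy is better taken from ωB97M-V/def2-TZVP, which on the same geometries gives -33.8 kcal/mol.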